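How high is the barrier of the step `O=[C:6]=[CH:3]F.COC(=O)[CH:7]=[O:9]>>COC(=O)[C@@H:7]1[C@@H:3](F)[C:6](=O)[O:9]1`, and how does that height depend on the starting point of the count and on the level of theory?

Fluorine sits on C3, the terminal ketene carbon, and C3 is double-bonded to C6, which also bears the ketene oxygen. The aldehyde carbon C7 carries the ester group and is double-bonded to O9. As drawn, C3-C7 and C6-O9 form, while C3-C6 and C7-O9 each drop to a single bond. The product holds a four-membered ring. As drawn, from left to right, this step is a [2+2] cycloaddition of a ketene with a carbonyl compound to a beta-lactone.

The forecaster reasoned that O9 would attack C6 first and that the C3-C7 bond would close behind it. It reasoned that fluorine on C3 should make C6 more electrophilic and lower the barrier. The forecaster expected the ester group to make C7 far more electrophilic than in an ordinary aldehyde, which should help the C3-C7 bond. The forecaster reasoned that the step would trade a carbon-carbon pi bond and a carbon-oxygen pi bond for two new single bonds, and it expected this to be strongly exothermic. It expected the four-membered ring and the lost ketene stabilisation to offset part of that gain. It thought that fluorine and the ester group would change this little.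

For the numbers that follow, barriers are counted from the separated molecules; unless something else is named they are given in electronic energy, in the gas phase, at ωB97M-V/def2-TZVP//B3LYP-D3(BJ)/def2-SVP. On that footing the calculation gives a 10.9 kcal/mol barrier in electronic energy above the separated molecules at ωB97M-V/def2-TZVP//B3LYP-D3(BJ)/def2-SVP in the gas phase. The blind forecast of 13.0 kcal/mol for the barrier in electronic energy above the separated molecules at ωB97M-V/def2-TZVP//B3LYP-D3(BJ)/def2-SVP in the gas phase lies 2.1 kcal/mol over the calculated value.

The count can start from a second point as well. The same saddle point then carries a 15.9 kcal/mol barrier in electronic energy above the complex of the two partners at ωB97M-V/def2-TZVP//B3LYP-D3(BJ)/def2-SVP in the gas phase. Counted from the complex of the two partners the barrier in electronic energy at B3LYP-D3(BJ)/def2-SVP in the gas phase is 8.2 kcal/mol higher than counted from the separated molecules. Keep basis-set superposition in mind: with a double-zeta basis, partners that sit close use each other's basis functions, so the complex and the saddle point both come out a few kcal/mol too low relative to the separated molecules.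

The next question is the level of theory, with the structures held fixed. Keeping the structures of the saddle point and of the minima on both sides as B3LYP-D3(BJ)/def2-SVP gave them, the barrier in electronic energy above the separated molecules in the gas phase is 6.1 kcal/mol at B3LYP-D3(BJ)/def2-SVP, 4.6 kcal/mol at B3LYP-D3(BJ)/6-31G(d), 9.6 kcal/mol at M06-2X/6-31G(d), 4.9 kcal/mol at PBE0-D3(BJ)/def2-SVP and 10.9 kcal/mol at ωB97M-V/def2-TZVP. The shifts against the level of the geometries come next. Going from B3LYP-D3(BJ)/def2-SVP to B3LYP-D3(BJ)/6-31G(d)//B3LYP-D3(BJ)/def2-SVP, in electronic energy in the gas phase, lowers the barrier, counted from the separated molecules, by 1.5 kcal/mol, and going from B3LYP-D3(BJ)/def2-SVP to PBE0-D3(BJ)/def2-SVP//B3LYP-D3(BJ)/def2-SVP, in electronic energy in the gas phase, lowers the barrier, counted from the separated molecules, by 1.2 kcal/mol. In the opposite sense, going from B3LYP-D3(BJ)/def2-SVP to M06-2X/6-31G(d)//B3LYP-D3(BJ)/def2-SVP, in electronic energy in the gas phase, raises the barrier, counted from the separated molecules, by 3.5 kcal/mol.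

The step ends in the ring product `COC(=O)[C@H]1OC(=O)[C@@H]1F`. The path carries a reaction energy of -42.4 kcal/mol in electronic energy between the minima at the two ends of the path at ωB97M-V/def2-TZVP//B3LYP-D3(BJ)/def2-SVP in the gas phase. Beside it stands a reaction energy of -38.4 kcal/mol in electronic energy between the minima at the two ends of the path at B3LYP-D3(BJ)/def2-SVP in the gas phase. For the two sides taken apart, the computed value is a reaction energy of -47.5 kcal/mol in electronic energy between the separate, relaxed molecules of the two sides at ωB97M-V/def2-TZVP//B3LYP-D3(BJ)/def2-SVP in the gas phase. The blind forecast of -26.0 kcal/mol for the reaction energy in electronic energy between the separate, relaxed molecules of the two sides at ωB97M-V/def2-TZVP//B3LYP-D3(BJ)/def2-SVP in the gas phase lies 21.5 kcal/mol over the calculated value.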